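`O=C1CC[N+:8](=[CH2:1])[N-:9]1.CC[C:4]#[C:2]C>>CC[C:4]1=[C:2](C)[N:9]2C(=O)CC[N:8]2[CH2:1]1`

`O=C1CC[N+:8](=[CH2:1])[N-:9]1.C[C:2]#[C:4]C(F)(F)F>>C[C:2]1=[C:4](C(F)(F)F)[CH2:1][N:8]2CCC(=O)[N:9]21`

Each of the two reactions drawn here, read from left to right, is a 1,3-dipolar cycloaddition of an azomethine imine to an alkyne.

The single change between the two structures is the group on C4 of the alkyne: the ethyl member carries an ethyl group there, the trifluoromethyl member a trifluoromethyl group. C2, the other alkyne carbon, bears a methyl group in both members. The azomethine imine is the same molecule in both reactions. Its skeleton is a five-membered ring of two adjacent nitrogen atoms, two methylene groups and one carbonyl carbon, with a further methylene group outside the ring. That exocyclic carbon, C1, is double-bonded to N8, the positively charged nitrogen; N9, the negatively charged nitrogen, is bonded to N8 and to the carbonyl carbon. Two bonds form: C1-C4 and N9-C2. Of the bonds drawn, none breaks; C1-N8 drops to a single bond and C4-C2 goes from a triple to a double bond. C4, the atom bearing the changed group, is itself one of the atoms that gains a bond. Each product is a neutral fused bicycle: two five-membered rings sharing the nitrogen-nitrogen bond. The new ring runs through C1, C4, C2, N9 and N8, and its double bond joins C2 and C4.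

For either member a barrier is the height above the separated molecules; no structure is optimised anew for either level: the geometries are those of B3LYP-D3(BJ)/def2-SVP; no lower barrier is named where the two lie within 1.0 kcal/mol; the barriers are given in electronic energy, in the gas phase.

At M06-2X/def2-TZVP the calculation gives 12.3 kcal/mol for the ethyl member and 5.5 kcal/mol for the trifluoromethyl member: the trifluoromethyl member has the lower barrier, by 6.8 kcal/mol.

At ωB97M-V/def2-TZVP the barrier is 10.9 kcal/mol for the ethyl member and 4.3 kcal/mol for the trifluoromethyl member; the trifluoromethyl member's is the lower by 6.6 kcal/mol.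

The barriers move by -1.4 kcal/mol for the ethyl member and by -1.2 kcal/mol for the trifluoromethyl member between M06-2X/def2-TZVP and ωB97M-V/def2-TZVP; taken as the trifluoromethyl member's barrier less the ethyl member's, the gap is -6.8 kcal/mol at M06-2X/def2-TZVP and -6.6 kcal/mol at ωB97M-V/def2-TZVP, a move of 0.2 kcal/mol.

For the 158 pairs counted in this class, which 167 reactions make up, the same change of level moves a barrier by 1.0 kcal/mol in the median and a pair's gap by 0.2 kcal/mol, sizes without sign; eight of ten gaps move by 0.3 kcal/mol or less; counted over the 119 pairs whose gap is called at M06-2X/def2-TZVP: the same order at ωB97M-V/def2-TZVP in 119, the other order in none, too close to call in none; this pair is among those counted.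

For a further pair of this class, the gap at M06-2X/def2-TZVP stands for the gap at ωB97M-V/def2-TZVP, give or take 0.3 kcal/mol in eight cases of ten; a barrier by itself moves by 1.0 kcal/mol in the median, at least twice as far as a gap (0.2 kcal/mol); what is counted is what the change of level does to a pair's gap, not the error of either level.

Here the gap moves by 0.2 kcal/mol, which is within the allowance of 0.3 kcal/mol; and the order stands: the lower barrier is the trifluoromethyl member's at M06-2X/def2-TZVP and at ωB97M-V/def2-TZVP.

How often such an estimate holds was counted on some computed cases of the class; for further cases it may hold less often.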